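Which groups sit on the reacting atoms of `COC(=O)[c:1]1o[cH:5][cH:6][cH:2]1.c1coc(C[CH:7]=[O:4])n1>>COC(=O)[C@@:1]12O[C@@H:5]([CH:6]=[CH:2]1)[O:4][C@@H:7]2Cc1ncco1`? C1 bears the ester group and is bonded to the furan oxygen. C5 stands on the other side of that oxygen and bears a hydrogen. The aldehyde carbon C7 is double-bonded to O4 and bears a methylene group that leads to an oxazole ring. Which bonds have to change? C1-C7 forms and C5-O4 forms. C7-O4 drops to a single bond, C1-C2 and C6-C5 each drop to a single bond, and C2-C6 rises to a double bond.

As drawn, from left to right, this step is a hetero-Diels-Alder reaction of a diene with a heterodienophile.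

What would one expect from these structures alone? The forecaster reasoned that the furan would have to give up the stabilisation of its ring, and that the aldehyde would be a poor partner for it. It argued that the ester would leave the furan badly matched to the strong carbonyl pi bond. The forecaster concluded that the barrier would be hard to cross. The forecaster expected the product to lie at or slightly above the separated molecules, since the two new sigma bonds would repay the carbonyl pi bond and the ring stabilisation in part.

So how high is the saddle point, and counted how? The setting, unless another is named: electronic energy, ωB97M-V/def2-TZVP//B3LYP-D3(BJ)/def2-SVP, the gas phase, with a barrier measured from the separated molecules. The calculation arrives at a barrier that comes to 22.3 kcal/mol above the separated molecules, in electronic energy at ωB97M-V/def2-TZVP//B3LYP-D3(BJ)/def2-SVP in the gas phase. The blind forecast of 33.0 kcal/mol for the barrier in electronic energy above the separated molecules at ωB97M-V/def2-TZVP//B3LYP-D3(BJ)/def2-SVP in the gas phase was 10.7 kcal/mol too high.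

But is a bare electronic energy the whole answer? Zero-point energy is the vibrational energy that a molecule keeps even at absolute zero. Counting it brings a barrier that comes to 24.1 kcal/mol above the separated molecules, in electronic energy with zero-point energy at ωB97M-V/def2-TZVP//B3LYP-D3(BJ)/def2-SVP in the gas phase. Enthalpy is the next question, and here the saddle point stands at a barrier that comes to 23.2 kcal/mol above the separated molecules, in enthalpy at ωB97M-V/def2-TZVP//B3LYP-D3(BJ)/def2-SVP in the gas phase. The barrier, counted from the separated molecules, moves by 0.9 kcal/mol when enthalpy takes the place of electronic energy at B3LYP-D3(BJ)/def2-SVP in the gas phase: the two values count as about the same. What about free energy? The answer is a barrier that comes to 38.5 kcal/mol above the separated molecules, in free energy (harmonic, 1 atm) at ωB97M-V/def2-TZVP//B3LYP-D3(BJ)/def2-SVP in the gas phase. Does the treatment of the low modes matter? Their correction leads to a barrier that comes to 39.1 kcal/mol above the separated molecules, in free energy (low modes after Grimme, 1 atm) at ωB97M-V/def2-TZVP//B3LYP-D3(BJ)/def2-SVP in the gas phase. The standard state still has to be named, and the harmonic treatment then yields a barrier that comes to 36.6 kcal/mol above the separated molecules, in free energy (harmonic, 1 M) at ωB97M-V/def2-TZVP//B3LYP-D3(BJ)/def2-SVP in the gas phase. With the low modes corrected as well, the step shows a barrier that comes to 37.2 kcal/mol above the separated molecules, in free energy (low modes after Grimme, 1 M) at ωB97M-V/def2-TZVP//B3LYP-D3(BJ)/def2-SVP in the gas phase. The barrier, counted from the separated molecules, rises by 14.3 kcal/mol when free energy (harmonic, 1 M) takes the place of electronic energy at B3LYP-D3(BJ)/def2-SVP in the gas phase.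

Then how much hangs on the functional? One set of structures, the saddle point and the minima on both sides as optimised at B3LYP-D3(BJ)/def2-SVP, gives a barrier in electronic energy above the separated molecules in the gas phase of 21.0 kcal/mol at B3LYP-D3(BJ)/def2-SVP, 21.7 kcal/mol at M06-2X/6-311+G(d,p), 23.8 kcal/mol at M06-2X/def2-TZVP, 26.3 kcal/mol at ωB97X-D/def2-TZVP and 22.3 kcal/mol at ωB97M-V/def2-TZVP. Each of these can be set against the level of the geometry. In electronic energy in the gas phase, the change from B3LYP-D3(BJ)/def2-SVP to M06-2X/6-311+G(d,p)//B3LYP-D3(BJ)/def2-SVP moves the barrier, counted from the separated molecules, by 0.7 kcal/mol: the two values count as about the same. In electronic energy in the gas phase, the change from B3LYP-D3(BJ)/def2-SVP to M06-2X/def2-TZVP//B3LYP-D3(BJ)/def2-SVP raises the barrier, counted from the separated molecules, by 2.8 kcal/mol. In electronic energy in the gas phase, the change from B3LYP-D3(BJ)/def2-SVP to ωB97X-D/def2-TZVP//B3LYP-D3(BJ)/def2-SVP raises the barrier, counted from the separated molecules, by 5.3 kcal/mol.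

Where does the step lead?

The path ends with a 6.7 kcal/mol reaction energy between the minima at the two ends of the path, in electronic energy at ωB97M-V/def2-TZVP//B3LYP-D3(BJ)/def2-SVP in the gas phase. The optimised structures give a 14.6 kcal/mol reaction energy between the minima at the two ends of the path, in electronic energy at B3LYP-D3(BJ)/def2-SVP in the gas phase. The two sides show a 0.6 kcal/mol reaction energy between the separate, relaxed molecules of the two sides, in electronic energy at ωB97M-V/def2-TZVP//B3LYP-D3(BJ)/def2-SVP in the gas phase. The blind forecast of 3.0 kcal/mol for the reaction energy in electronic energy between the separate, relaxed molecules of the two sides at ωB97M-V/def2-TZVP//B3LYP-D3(BJ)/def2-SVP in the gas phase was 2.4 kcal/mol too high.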